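I start at the reactant end of the path, with the structures. The step as drawn is `O=[C:6]([CH:8]=[N+:1]=[N-:5])[CH2:3]Cc1cccc(C(F)(F)F)c1>>[N:5]#[N:1].O=[C:6]=[CH:8][CH2:3]Cc1cccc(C(F)(F)F)c1`. In `[N-:5]=[N+:1]=[CH:8][C:6](=O)[CH2:3]Cc1cccc(C(F)(F)F)c1`, C6 is the carbonyl carbon. It is bonded to C8 and to C3. C8 bears one hydrogen and is bonded to N1, and N1 is bonded to N5. C3 is a methylene joined through a second methylene to a benzene ring with a trifluoromethyl group. On the other side of the arrow I find `[N:5]#[N:1]`, which holds N1 and N5, and `O=[C:6]=[CH:8][CH2:3]Cc1cccc(C(F)(F)F)c1`, in which C8 is bonded to both C6 and C3. I read off the changes. C8-N1 breaks. C3-C6 breaks. C3-C8 forms. C6-C8 rises to a double bond, and N1-N5 rises to a triple bond. That makes two bonds broken and one new bond, all in the same step. N1 and N5 stay bonded to each other. C3 keeps its bond to the second methylene. The benzene ring and its trifluoromethyl group stand in `O=C=CCCc1cccc(C(F)(F)F)c1` as they stand in `[N-]=[N+]=CC(=O)CCc1cccc(C(F)(F)F)c1`.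

As drawn, from left to right, this step is a Wolff rearrangement.

Three things are open for me: where the transition state lies, how high it stands, and in what order the bonds change. I fix my terms for the path. Bond orders are Wiberg bond orders in the IAO basis. Barriers are counted from the minimum at the reactant end of the path; unless something else is named they are given in electronic energy, in the gas phase, at B3LYP-D3(BJ)/def2-SVP.

I take C8-N1 as my bond to look at on the climb, and 26% into the stretch of the path in which the bonds change, the electronic energy at B3LYP-D3(BJ)/def2-SVP in the gas phase stands at 45.2 kcal/mol above the minimum at the reactant end of the path; C3-C8 is 2.33 Å long (bond order 0.08), C3-C6 is 1.55 Å long (0.89), C8-N1 is 1.96 Å long (0.45). Where does the transition state lie? The transition state comes at 40% of the stretch of the path in which the bonds change. What kind of transition state is it? Judged by how far the bond changes have come, the transition state is early. How high is it? The calculation gives a barrier of 47.2 kcal/mol in electronic energy above the minimum at the reactant end of the path at B3LYP-D3(BJ)/def2-SVP in the gas phase. Beside it stands a barrier of 37.0 kcal/mol in electronic energy above the minimum at the reactant end of the path at ωB97M-V/def2-TZVP//B3LYP-D3(BJ)/def2-SVP in the gas phase.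

How does C8-N1 stand against C3-C8 and C3-C6 at the transition state? C8-N1 is further along than C3-C8 at the transition state, and at the transition state, C3-C6 is less advanced than C8-N1. Do C8-N1 and C3-C8 change together or one after the other? Along the path C3-C8 lags behind C8-N1. And C8-N1 against C3-C6 along the path? Along the path C3-C6 lags behind C8-N1. The path runs in one stage.

Then I turn to C3-C8 and C3-C6, and 99% into the stretch of the path in which the bonds change, the electronic energy at B3LYP-D3(BJ)/def2-SVP in the gas phase stands at 1.9 kcal/mol above the minimum at the reactant end of the path; C3-C8 is 1.58 Å long (bond order 0.91), C3-C6 is 2.14 Å long (0.09), C8-N1 is 2.96 Å long (0.00). The point at 99% of that stretch is not the path's end: its energy stands 25.2 kcal/mol above the minimum at the product end of the path. For the whole step I take a reaction energy of -23.3 kcal/mol in electronic energy between the minima at the two ends of the path at B3LYP-D3(BJ)/def2-SVP in the gas phase. This step's reaction energy is better taken from ωB97M-V/def2-TZVP, which on the same geometries gives -33.2 kcal/mol.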